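`Fc1cc(F)cc(-c2cc[c:6]([N+:3]#[C-:8])cc2)c1`

C6-C8 has to be made and C6-N3 has to be broken in the reaction `Fc1cc(F)cc(-c2cc[c:6]([N+:3]#[C-:8])cc2)c1>>Fc1cc(F)cc(-c2cc[c:6]([C:8]#[N:3])cc2)c1`. As drawn, from left to right, this step is a rearrangement of an isocyanide to a nitrile.

The reactant is a biaryl, two six-membered carbon rings joined by one bond. One ring bears two fluorine atoms, each meta to the ring junction, and holds no reacting atom. The other ring holds C6, the ring carbon para to that junction. In the reactant, C6 carries N3 as its one neighbour outside the ring, and the two ring positions next to C6 bear no substituent. N3 is the inner atom of the isocyano group: it is bonded to C6 on one side and, by a triple bond as drawn, to the terminal carbon C8 on the other. The drawing places a formal positive charge on N3 and a formal negative charge on C8, and the molecule as a whole is neutral. C8 has no neighbour other than N3.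

One molecule enters the step and one leaves it, with no atom gained or lost, and the two sides are isomers. N3 and C8 are joined to each other in both structures. The reacting atoms are therefore three: the ring carbon C6 and the two atoms of the group it carries. In the product the new bond is C6-C8: C6 now bears C8, C8 bears a triple bond to N3, N3 is terminal, and neither atom has a formal charge.

The geometries come from B3LYP-D3(BJ)/def2-SVP; the barriers, electronic energies in the gas phase, count from the reactant at its lowest located minimum. At B3LYP-D3(BJ)/def2-SVP this step's barrier is 42.1 kcal/mol, at ωB97M-V/def2-TZVP 37.2 kcal/mol: a move by -4.9 kcal/mol. That move has a median of -5.0 kcal/mol in its class (192 steps computed alike) and runs from -5.7 kcal/mol to -4.8 kcal/mol in eight of ten: this step lies inside that span. What to allow for on a next step of this class computed alike: 0.7 kcal/mol around the barrier at B3LYP-D3(BJ)/def2-SVP with the class's median added, as in eight of ten or more of these steps. On this step itself 42.1 kcal/mol with the median added gives 37.1 kcal/mol, 0.1 kcal/mol from the 37.2 kcal/mol at ωB97M-V/def2-TZVP: within that allowance.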